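How high is the barrier for this cobalt step? Let us begin with the drawing.

`[CoH:4]<-1(<-[CH:6](=[CH2:3]1)[C@H]1Cc2c(C1)nc(N)nc2N(c1ccc(OC)cc1)C)(<-[P:1](C)(C)C)(<-[C-]#[O+])<-[C-:5]#[O+]>>[Co:4](<-[P:1](C)(C)C)(<-[C-:5]#[O+])([CH2:3][CH2:6][C@H]1Cc2c(nc(N)nc2N(c2ccc(OC)cc2)C)C1)<-[C-]#[O+]`

In the starting complex Co4 bears trimethylphosphine and two carbon monoxide ligands. Co4 also carries the hydride H4 and the side-on alkene of C6 and C3, and C6 bears a ring fused to an aminopyrimidine that holds a methyl(methoxyphenyl)amino group. As drawn, the step is an insertion of an alkene into a cobalt-hydrogen bond that gives the linear alkyl. At the start P1 stands beside H4 on Co4, and at the end it still stands beside H4. Behind both geometries and energies stands a neural network potential, OrbMol v2; OrbMol v2 was fitted to ωB97M-V/def2-TZVPD, and a small network trained at this level on similar steps corrected energies and geometries alike. The alkene starts turned across the bond from Co4 to H4 and has not fully lined up at the transition state.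

The forecaster saw the drawing, the kind of step, the method and a note on the starting form, and no number. The forecaster reasoned that H4 had to move to the inner carbon C6 while C3 stayed on cobalt, which put the metal on the less hindered terminal carbon. It judged that the ring substituent on C6 added little strain at the metal but made C6 a more crowded target for the hydrogen. It expected the alkene to rotate into line with the cobalt-hydrogen bond first, at some cost, though it reasoned that rotation came fairly easily on this electron-rich metal. It reasoned that the donating phosphine held the alkene tighter and made the hydride somewhat more mobile, while the carbonyls kept the metal electron-poor enough to accept the migration, and it settled on a modest barrier. The forecaster judged that the product, an unsaturated alkyl, gave up the alkene bond and the cobalt-hydrogen bond for only a cobalt-carbon and a carbon-hydrogen bond, and that a weak agostic contact won back part of the loss, leaving the step slightly uphill. It expected a fairly early to central, strongly three-centred saddle point, with H4 still near cobalt and C6-H4 long but clearly forming.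

Now for the calculation. The scale is gas-phase electronic energy, from the starting form. The answer to our question is an activation barrier of 11.3 kcal/mol. A single starting conformer lies behind the barrier. On the barrier the forecaster said 11.0 kcal/mol, which is 0.3 kcal/mol too low. The end lies 2.4 kcal/mol above the start, and for end minus start the guess stood at 2.0 kcal/mol, 0.4 kcal/mol too low.

Turn next to the atoms in motion. C6-H4 forms while Co4-H4 and Co4-C6 turn into an agostic contact. C6-H4 runs from 1.73 Å at the saddle point to 1.18 Å after the step; for C6-H4 at the saddle point the guess came to 1.62 Å, 0.11 Å too short. Co4-H4 is 1.47 Å before the step, 1.49 Å at the saddle and 1.72 Å after the step; the forecast of 1.53 Å for Co4-H4 in the transition structure proved 0.04 Å too long. Co4-C6 runs from 2.07 Å before the step to 2.12 Å at the saddle and to 2.20 Å after the step. The drawing omits it, but at the end H4 and C6 are still held by Co4, an agostic contact. Before the step C6-C3 is 1.40 Å, at the saddle point 1.40 Å, after the step 1.50 Å. At the transition state Co4-C3 is 2.05 Å, after the step 1.95 Å. At the transition state Co4-C5 reads 1.77 Å; it is 1.80 Å before the step and 1.76 Å after the step. The angle Co4-H4-C6 is 82° in the transition state, and at the saddle point the angle C3-Co4-H4 comes to 88°.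

Keep four points in mind as well. One arrangement of the ligands was computed. No other reactive group of the molecule was tried. The complex was treated as a singlet at all three points. Electronic energies hold no zero-point energy, while a hydrogen moves in this step.

The drawing fixed which carbon ends on cobalt, and the calculation did not choose it.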